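`C[S@:5](=[O:1])[S:4][CH2:7]C#N`

H7-O1 forms, H7-C7 breaks and S4-S5 breaks, all read off `C[S@:5](=[O:1])[S:4][CH2:7]C#N>>C[S:5][OH:1].N#C[CH:7]=[S:4]`. As drawn, from left to right, this step is a syn elimination of a thiosulfinate over five centres, giving a thiocarbonyl compound and a sulfenic acid. The reactant `C[S@:5](=[O:1])[S:4][CH2:7]C#N` is the thiosulfinate: S5 carries O1 by a drawn double bond and also the methyl group, and it is drawn as a stereocentre. S4 bridges S5 and C7. C7 is a methylene carbon bearing the cyano group, and H7 is one of its two hydrogens. On the product side stand two molecules. `C[S:5][OH:1]` is the sulfenic acid, with the former H7 now on O1 and the methyl group on S5. `N#C[CH:7]=[S:4]` is the thiocarbonyl compound, with the cyano group and the remaining hydrogen on C7. S5-O1 drops to a single bond in the sulfenic acid. C7-S4 rises to a double bond in the thiocarbonyl compound. The reacting atoms H7, O1, S5, S4 and C7 form a ring of five atoms at the transition state. The stereo mark on S5 stands in the reactant alone. The geometries, the harmonic frequencies and the energies all come from one level, B3LYP-D3(BJ)/def2-SVP in the gas phase; in this class one molecule becomes two; a reaction energy here is the product side's energy less the reactant side's, taken between the separate, relaxed molecules of the two sides; free energies are for ideal gases at 298.15 K, each species at 1 atm. This step's reaction energy is 20.6 kcal/mol in electronic energy and 6.2 kcal/mol in free energy: a correction of -14.4 kcal/mol. -12.7 kcal/mol is the entropy term by itself: splitting one molecule into two trades vibration for translation and rotation; beside the entropy term stands -1.7 kcal/mol of zero-point energy and thermal enthalpy. Class aside, over 8,144 computed steps in which one molecule becomes two, none larger than 24 non-hydrogen atoms, -15.1 kcal/mol is the median correction, and from -17.1 kcal/mol to -13.3 kcal/mol lie four in five; without a class to go by, the estimate is the electronic reaction energy less 15.1 kcal/mol, give or take 2.0 kcal/mol. The margin is too narrow for some kinds of splitting, though, which take off about 18 kcal/mol. In this class by itself 83 steps are counted: a median correction of -14.2 kcal/mol, with four in five from -15.4 kcal/mol to -13.5 kcal/mol; this step's own correction lies inside that range. On a further step of the class the estimate of the reaction energy in free energy is its electronic reaction energy less 14.2 kcal/mol, give or take 1.2 kcal/mol, as far as that range reaches from the median; neither margin says how accurate a reaction energy is at this level: each measures the spread of the correction. Here the rule by the count of molecules yields 5.5 kcal/mol and the calculation 6.2 kcal/mol: a gap of 0.7 kcal/mol, inside that rule's margin of 2.0 kcal/mol. The class's rule on this step: 20.6 kcal/mol less 14.2 kcal/mol gives 6.4 kcal/mol, 0.2 kcal/mol from the computed 6.2 kcal/mol, inside the class's margin of 1.2 kcal/mol; of the two the class's rule lands nearer.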